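The step as drawn is `C[C:2](=[O:7])[C:8](C1CCC1)=[C:3]=[O:6].[CH2:1]=[O:4]>>C[C:2]1=[C:8](C2CCC2)[C:3](=[O:6])[O:4][CH2:1][O:7]1`. As drawn, from left to right, this step is a [4+2] cycloaddition of an alpha-oxoketene with a carbonyl compound to a 1,3-dioxin-4-one. In `C[C:2](=[O:7])[C:8](=[C:3]=[O:6])C1CCC1`, C8 carries a cyclobutyl group and lies next to two carbons that each bear a double bond to oxygen: C3, the ketene carbon, double-bonded to both C8 and O6, and C2, the ketone carbon, which also bears a methyl group and has O7 as its oxygen. In `[CH2:1]=[O:4]`, formaldehyde, C1 carries two hydrogens and a double bond to O4. Two bonds form: O7-C1 joins the ketone oxygen to the formaldehyde carbon, and C3-O4 joins the ketene carbon to the formaldehyde oxygen. C2-C8 rises to a double bond. O7-C2 drops to a single bond, C8-C3 drops to a single bond, and C1-O4 drops to a single bond. In the product `C[C:2]1=[C:8](C2CCC2)[C:3](=[O:6])[O:4][CH2:1][O:7]1`, C1 is a methylene carbon between O4 and O7, and C3 is an ester carbon bearing O4 and O6. No structure was relaxed in a solvent model: each such model acts on the gas-phase geometries as they are; all barriers rest on electronic energies from B3LYP-D3(BJ)/def2-SVP; each barrier stands above the separated molecules. This step has a barrier of 2.6 kcal/mol in the gas phase and one of 4.8 kcal/mol in a conductor-like polarizable continuum model of acetonitrile: the change of medium shifts the barrier by +2.2 kcal/mol. In the class as counted, 86 steps, the barrier shifts by a median of +2.6 kcal/mol, in eight of ten steps by +1.2 kcal/mol to +3.4 kcal/mol; this step, itself counted, lies within that span. Where a further step of this class comes in, add 2.6 kcal/mol to the value in the gas phase, and the result estimates that step's barrier in the conductor-like model of acetonitrile, plus or minus 1.4 kcal/mol, the farthest that the span runs from its median; the margin speaks of the shift alone and leaves open whether the continuum model is right; with 1.4 kcal/mol of margin on 2.6 kcal/mol, eight cases of ten share the sign of the shift, while its size runs from +1.2 kcal/mol to +3.4 kcal/mol. For the step at hand, 2.6 kcal/mol plus 2.6 kcal/mol gives 5.2 kcal/mol, beside 4.8 kcal/mol computed in the conductor-like model of acetonitrile, so that 0.4 kcal/mol lies between the two, inside the margin; had nothing been added, 2.2 kcal/mol would lie between the two.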